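The bonds to be made and broken can be read off the drawing: `c1cc([C:5]#[N+:7][N-:3][CH:4]=[CH2:6])ccn1>>c1cc([C:5]2=[N:7][N:3]=[CH:4][CH2:6]2)ccn1`. The step drawn here, read from left to right, is a 1,5-electrocyclisation of an N-vinyl nitrile imine. The one bond to be made is C5-C6, between the two ends of a chain of five atoms. Nothing in the drawing comes apart completely, and the other changes are changes of bond order between atoms that are already neighbours.

Start with the reactant at C5. This carbon carries a pyridine ring, attached through the ring carbon para to the ring nitrogen, and it is triply bonded to N7. N7 carries the formal positive charge and is singly bonded to N3, which carries the formal negative charge. N3 is singly bonded to C4, and C4 is doubly bonded to C6. C4 bears one hydrogen, while C6 bears two and is the methylene end of the vinyl group. The open chain therefore runs C5, N7, N3, C4, C6, with the pyridine ring on one end and the methylene group on the other. The pyridine ring has no labelled atoms, and none of its bonds is among those that change.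

With C5-C6 in place, C5-N7 drops to a double bond, N3-C4 rises to a double bond, and C4-C6 drops to a single bond. The product is neutral, with a new five-membered ring that holds two adjacent nitrogens. C5 now bears the pyridine ring and a bond to the ring methylene C6, and C4 keeps its one hydrogen. Barriers from the reactant at its lowest located minimum, in electronic energy, in the gas phase, on geometries optimised at B3LYP-D3(BJ)/def2-SVP. 20.5 kcal/mol at B3LYP/def2-SVP, 18.5 kcal/mol at B3LYP-D3(BJ)/def2-SVP: this step's barrier moves by -2.0 kcal/mol between the two. Its class, 100 steps computed alike, has a median of -1.5 kcal/mol for that change, with eight of ten from -2.0 kcal/mol to -0.7 kcal/mol: this step lies at the lower edge of that span. What to allow for on a next step of this class computed alike: 0.8 kcal/mol around the barrier at B3LYP/def2-SVP with the class's median added, as in eight of ten or more of these steps. On this step itself 20.5 kcal/mol with the median added gives 19.0 kcal/mol, 0.5 kcal/mol from the 18.5 kcal/mol at B3LYP-D3(BJ)/def2-SVP: within that allowance; without the median added the miss is 2.0 kcal/mol; this step is one of the 100 steps counted.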